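How high is the barrier for this step on cobalt? We put the drawing on the board: `[CoH:5]<-1(<-[P:3](c2ccccc2)(c2ccccc2)c2ccccc2)(<-[CH2:2]=[CH:1]1CN(c1ccncc1)n1cccc1)(<-[C-]#[O+])<-[C-:6]#[O+]>>[Co:5](<-[P:3](c1ccccc1)(c1ccccc1)c1ccccc1)(<-[C-:6]#[O+])([C@H:1](CN(c1ccncc1)n1cccc1)[CH3:2])<-[C-]#[O+]`

What happens here is a hydride shift from cobalt to the end carbon of a bound alkene. Reading around the metal, we see that Co5 holds hydride H5 and the alkene C1-C2 side-on, and C1 carries an aminomethyl group ending in a pyridyl ring and a pyrrolyl ring. The ligands of Co5 at the start include triphenylphosphine and two carbon monoxide ligands. The source of structures and energies is OrbMol v2, a neural network potential; OrbMol v2 aims to copy ωB97M-V/def2-TZVPD, and a small network trained at that level on similar steps corrected geometries and energies alike. The complex was taken as a singlet at all three points.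

The forecaster had the drawing, the kind of step, the method and a note on the starting form, and no number. The forecaster judged that hydrogen migration onto a bound alkene came easily on cobalt, because the spherical orbital of hydrogen can bond in two directions at once, and it took the intrinsic cost to be modest. It reasoned that the carbonyls withdrew electron density and made the alkene a good acceptor, while the phosphine enriched the metal and held the hydride a little more firmly. It expected the alkene to pay first for turning from its resting orientation into the plane of the metal-hydrogen bond, at the price of weaker back-donation, and it folded that cost into the barrier. It reasoned that the substituted carbon stayed on the metal, which left the aminomethyl group and its rings near the large phosphine and the carbonyls, adding some strain, while the phosphorus beside the hydrogen crowded the turning alkene. It judged that the heteroaryl groups exerted no strong polar effect and that dispersion contact with the phenyl rings might offset part of the strain. It expected an early-to-middle saddle point, with the cobalt-hydrogen bond stretched only a little and the forming carbon-hydrogen distance still long, the hydrogen staying on the metal as in an agostic contact.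

Now we look at the calculation. Gas-phase electronic energy is meant, measured from the starting form. We read off an 11.2 kcal/mol barrier. One initial conformer lies behind the barrier. For the barrier the guess was 12.0 kcal/mol, 0.8 kcal/mol too high. The end minus the start comes to 0.6 kcal/mol, and the two count as level. C2-H5 forms, and Co5-H5 and Co5-C2 pass into an agostic contact. The drawing omits it, but at the end H5 and C2 are still held by Co5, an agostic contact.

We follow the hydrogen along the board. C2-H5 runs from 1.65 Å at the top of the barrier to 1.16 Å in the final form. The guess of 1.70 Å for C2-H5 at the saddle was 0.05 Å too long. At the top of the barrier Co5-H5 stands at 1.49 Å; it is 1.47 Å in the starting form and 1.76 Å in the final form. For Co5-H5 in the transition state the guess stood at 1.50 Å, 0.01 Å too long. In the starting form Co5-C2 is 2.05 Å, at the top of the barrier 2.08 Å, in the final form 2.21 Å. At the top of the barrier Co5-C1 is 2.04 Å, in the final form 1.95 Å. C1-C2 passes from 1.40 Å through 1.41 Å at the top of the barrier to 1.50 Å. Co5-P3 is 2.18 Å in the starting form, 2.22 Å at the top of the barrier and 2.22 Å in the final form. Co5-C6 stands at 1.78 Å at the top of the barrier, against 1.81 Å in the starting form and 1.75 Å in the final form. At the start the alkene lies across the line from Co5 to H5, and at the saddle point it is still partly turned. On Co5, P3 starts beside H5, and at the end it still stands beside H5.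

We finish by marking the edges of the picture. Zero-point energy is not part of the electronic energies, while a hydrogen moves in this step. Forms with the ligands rearranged were not computed. No other reactive group of the molecule was tested. The calculation did not choose which carbon ends on cobalt; the drawing set it.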